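The bonds to be made and broken can be read from the reaction as drawn: `C[C:9]([C:7](O)=[C:6](N)N)=[C:4](C)C>>C[C:9]1=[C:7](O)[C:6](N)(N)[C:4]1(C)C`. One bond forms, C6-C4, between the carbon that carries the two amino groups and the carbon that carries two methyl groups. No bond is lost outright. C7-C6 drops to a single bond, C9-C4 drops to a single bond, and C7-C9 rises to a double bond. In the product, C4, C6, C7 and C9 make up a four-membered carbon ring, with the hydroxy group on C7 and one methyl group on C9. At the saddle point the reacting atoms form a ring of four atoms.

The saddle point and the minima on both sides were optimised at B3LYP-D3(BJ)/def2-SVP in the gas phase. Every other level here is a single point on those geometries. Three questions stay open. How high is the barrier at the level of the optimisation? What do the other levels give on the same structures? How far does each of those numbers stand from the first one?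

Unless something else is named, an energy here is an electronic energy at B3LYP-D3(BJ)/def2-SVP in the gas phase, and a barrier is counted from the minimum at the reactant end of the path. Closing the ring takes a 37.4 kcal/mol barrier in electronic energy above the minimum at the reactant end of the path at B3LYP-D3(BJ)/def2-SVP in the gas phase.

What does B3LYP/def2-SVP give for this saddle point? The calculation finds a 38.4 kcal/mol barrier in electronic energy above the minimum at the reactant end of the path at B3LYP/def2-SVP//B3LYP-D3(BJ)/def2-SVP in the gas phase.

What does M06-2X/def2-TZVP give? Ring closure there takes a 41.5 kcal/mol barrier in electronic energy above the minimum at the reactant end of the path at M06-2X/def2-TZVP//B3LYP-D3(BJ)/def2-SVP in the gas phase.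

And ωB97M-V/def2-TZVP? Here the step costs a 39.9 kcal/mol barrier in electronic energy above the minimum at the reactant end of the path at ωB97M-V/def2-TZVP//B3LYP-D3(BJ)/def2-SVP in the gas phase.

How does the ring product stand at these levels? The step carries a 7.6 kcal/mol reaction energy in electronic energy between the minima at the two ends of the path at B3LYP-D3(BJ)/def2-SVP in the gas phase. Next stands an 8.2 kcal/mol reaction energy in electronic energy between the minima at the two ends of the path at B3LYP/def2-SVP//B3LYP-D3(BJ)/def2-SVP in the gas phase. Then comes a 6.2 kcal/mol reaction energy in electronic energy between the minima at the two ends of the path at M06-2X/def2-TZVP//B3LYP-D3(BJ)/def2-SVP in the gas phase. The remaining single point returns a 3.4 kcal/mol reaction energy in electronic energy between the minima at the two ends of the path at ωB97M-V/def2-TZVP//B3LYP-D3(BJ)/def2-SVP in the gas phase.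

How far does each barrier stand from the one at the level of the optimisation? The dispersion term comes in as a quantity of its own. At B3LYP-D3(BJ)/def2-SVP, in electronic energy, the D3(BJ) dispersion term moves the barrier, counted from the minimum at the reactant end of the path, by 0.9 kcal/mol, which counts as about the same.

Two shifts remain, one for each of the other single points. Going from B3LYP-D3(BJ)/def2-SVP to M06-2X/def2-TZVP//B3LYP-D3(BJ)/def2-SVP, in electronic energy in the gas phase, raises the barrier, counted from the minimum at the reactant end of the path, by 4.1 kcal/mol.

Then comes the remaining shift. Going from B3LYP-D3(BJ)/def2-SVP to ωB97M-V/def2-TZVP//B3LYP-D3(BJ)/def2-SVP, in electronic energy in the gas phase, raises the barrier, counted from the minimum at the reactant end of the path, by 2.4 kcal/mol.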